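`FC(F)(F)[C:1]1=[C:2](c2ccccn2)[C:9](=[O:6])[C:4](=[O:3])[O:7]1`

I start with the ring as drawn. C1 carries the trifluoromethyl group. C2, joined to C1 by the ring's double bond, carries a pyridine ring, attached through the carbon next to the pyridine nitrogen. C9 sits next to C2 and carries O6 as a ketone oxygen. C4 sits next to C9 and carries O3 as a carbonyl oxygen. C4 is also bonded to the ring oxygen O7, and O7 closes back to C1. That makes five ring atoms: C1, C2, C9, C4 and O7. Two carbonyl groups stand side by side in the ring.

Here is the step as drawn: `FC(F)(F)[C:1]1=[C:2](c2ccccn2)[C:9](=[O:6])[C:4](=[O:3])[O:7]1>>[O+:3]#[C-:4].FC(F)(F)[C:1](=[O:7])[C:2](c1ccccn1)=[C:9]=[O:6]`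

The step drawn here, read from left to right, is a loss of carbon monoxide from a furan-2,3-dione to an alpha-oxoketene.

Now I count the changes. O7-C4 breaks. C4-C9 breaks. Both broken bonds sit on C4, and C4 leaves with O3 alone. The ring is open now. O7-C1 rises to a double bond, which gives a ketone carrying the trifluoromethyl group. C2-C1 drops to a single bond. C9-C2 gains double-bond character, and C9 becomes the central carbon of the ketene. C4-O3 rises to a triple bond in the carbon monoxide. That settles the drawing.

The open questions concern energy. How high is the saddle point? How far apart do the levels place it? The saddle point and the minima on both sides were optimised at B3LYP-D3(BJ)/def2-SVP, and every other level is a single point on those geometries. I need the convention now. The level is B3LYP-D3(BJ)/def2-SVP in the gas phase and the energies are given in electronic energy, unless something else is named; a barrier is counted from the reactant at its lowest located minimum.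

I take the geometry's own level as my reference. The step has a 29.8 kcal/mol barrier in electronic energy above the reactant at its lowest located minimum at B3LYP-D3(BJ)/def2-SVP in the gas phase. The single points begin with a 28.5 kcal/mol barrier in electronic energy above the reactant at its lowest located minimum at M06-2X/def2-TZVP//B3LYP-D3(BJ)/def2-SVP in the gas phase. I move on to the next name and find a 27.8 kcal/mol barrier in electronic energy above the reactant at its lowest located minimum at ωB97M-V/def2-TZVP//B3LYP-D3(BJ)/def2-SVP in the gas phase. The remaining single point brings a 30.1 kcal/mol barrier in electronic energy above the reactant at its lowest located minimum at ωB97X-D/def2-TZVP//B3LYP-D3(BJ)/def2-SVP in the gas phase.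

What about the two ends of the step, the closed ring on one side and the two separate products on the other? The reference entry is a 15.1 kcal/mol reaction energy in electronic energy between the separate, relaxed molecules of the two sides at B3LYP-D3(BJ)/def2-SVP in the gas phase. I note a 7.3 kcal/mol reaction energy in electronic energy between the separate, relaxed molecules of the two sides at M06-2X/def2-TZVP//B3LYP-D3(BJ)/def2-SVP in the gas phase. Beside it I write a 7.2 kcal/mol reaction energy in electronic energy between the separate, relaxed molecules of the two sides at ωB97M-V/def2-TZVP//B3LYP-D3(BJ)/def2-SVP in the gas phase. I close this list with a 9.3 kcal/mol reaction energy in electronic energy between the separate, relaxed molecules of the two sides at ωB97X-D/def2-TZVP//B3LYP-D3(BJ)/def2-SVP in the gas phase.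

Back to the saddle point, with each single point set against the reference, in the same order. In electronic energy in the gas phase, the change from B3LYP-D3(BJ)/def2-SVP to M06-2X/def2-TZVP//B3LYP-D3(BJ)/def2-SVP lowers the barrier, counted from the reactant at its lowest located minimum, by 1.2 kcal/mol. Next, in electronic energy in the gas phase, the change from B3LYP-D3(BJ)/def2-SVP to ωB97M-V/def2-TZVP//B3LYP-D3(BJ)/def2-SVP lowers the barrier, counted from the reactant at its lowest located minimum, by 2.0 kcal/mol. And for the remaining one, in electronic energy in the gas phase, the change from B3LYP-D3(BJ)/def2-SVP to ωB97X-D/def2-TZVP//B3LYP-D3(BJ)/def2-SVP moves the barrier, counted from the reactant at its lowest located minimum, by 0.3 kcal/mol, which counts as about the same.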